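`FC(F)(F)[C:1]([CH:5]=[CH2:4])=[CH2:9].O=C[CH:2]=[CH2:7]`

Which bonds have to be made and which broken, with C4, C2, C9 and C7 as the reacting ends, in `FC(F)(F)[C:1]([CH:5]=[CH2:4])=[CH2:9].O=C[CH:2]=[CH2:7]>>O=C[C@@H:2]1[CH2:4][CH:5]=[C:1](C(F)(F)F)[CH2:9][CH2:7]1`?

As drawn, from left to right, this step is a Diels-Alder reaction.

What are the two molecules on the left? `[CH2:4]=[CH:5][C:1](=[CH2:9])C(F)(F)F` is a chain of four carbons, C9, C1, C5 and C4, with the double bonds C1-C9 and C4-C5 joined by the single bond C5-C1. Its partner `[CH2:7]=[CH:2]C=O` is a chain of three carbons ending in a carbonyl oxygen, with the double bond C2-C7 beside the carbonyl carbon.

What stands on the right? One molecule, `O=C[C@@H]1CC=C(C(F)(F)F)CC1`, a six-membered ring of carbon atoms with one ring double bond.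

Which bonds are new? C4-C2 forms between a methylene end of the four-carbon chain and the carbon that bears the formyl group. C9-C7 forms between the other methylene end and the methylene end of the partner.

What becomes of the double bonds on the left? C4-C5 drops to a single bond, C1-C9 drops to a single bond, and C2-C7 drops to a single bond. C5-C1 rises to a double bond, the ring double bond of the product.

What sits at the reacting atoms? The trifluoromethyl group stands on C1 and the formyl group on C2. In the product C2 is a stereocentre, drawn in one configuration.

Energies, geometries and harmonic frequencies alike come from B3LYP-D3(BJ)/def2-SVP, gas phase; a reaction energy here is the product side's energy less the reactant side's, taken between the separate, relaxed molecules of the two sides; the class is one in which two molecules become one. The correction of this step is +5.4 kcal/mol: its reaction energy is -48.5 kcal/mol in electronic energy and -43.1 kcal/mol with zero-point energy. Every vibration keeps some energy even at absolute zero, its zero-point energy; where two molecules join, part of their translation and rotation turns into new vibrations, which add to the product side's zero-point energy. Class aside, over 22,029 computed steps in which two molecules become one, none larger than 28 non-hydrogen atoms, around a median of +4.5 kcal/mol, four in five of the corrections lie from +3.4 kcal/mol to +5.6 kcal/mol; for a similar step of a class not counted here: add 4.5 kcal/mol to its electronic reaction energy; margin 1.1 kcal/mol. That count is mostly of cycloadditions, though, and a whole class of any kind can lie outside its margin. For the 4,083 steps counted in this class alone the correction has a median of +5.1 kcal/mol and spans +3.6 kcal/mol to +5.6 kcal/mol in four cases of five; this step lies inside that range. The reaction energy with zero-point energy of a further step of this class is estimated by its electronic reaction energy plus 5.1 kcal/mol, the margin being 1.5 kcal/mol, as far as that range reaches from the median; neither margin says how accurate a reaction energy is at this level: each measures the spread of the correction. Here the rule by the count of molecules yields -44.0 kcal/mol and the calculation -43.1 kcal/mol: a gap of 0.9 kcal/mol, inside that rule's margin of 1.1 kcal/mol. The class's rule, worked likewise: -48.5 kcal/mol plus 5.1 kcal/mol gives -43.4 kcal/mol, 0.3 kcal/mol from the computed -43.1 kcal/mol, inside the class's margin of 1.5 kcal/mol; on this step the class's rule is the closer of the two.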